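Let us begin at the board with what the forecaster had and what it lacked. It had the drawn structures, the bonds that change, the level and the medium, and it was asked for a barrier, two lengths and the look of the transition state. It had no number from the calculation: no energy, no distance, no bond order. We write the same drawing on the board: `CO[c:1]1c(=O)o[cH:4][cH:7][cH:6]1.CS[C:9]#[CH:5]>>CO[C@@:1]12C(=O)O[C@@H:4]([CH:7]=[CH:6]1)[C:9](SC)=[CH:5]2`. The step drawn here, read from left to right, is a Diels-Alder reaction of a 2-pyrone with an alkyne. Partner A is `CO[c:1]1[cH:6][cH:7][cH:4]oc1=O`, which bears C1, C4, C6 and C7, and partner B is `[CH:5]#[C:9]SC`, which bears C5 and C9.

We read the drawing slowly. Partner A is a six-membered ring with one oxygen in it and a carbonyl group beside that oxygen. C1 carries the methoxy group and stands next to the carbonyl carbon. C4 carries a hydrogen and stands next to the ring oxygen. C6 and C7 link C1 and C4 along the other side of the ring. Partner B is a terminal alkyne: C5 carries a hydrogen and C9 carries the methylthio group. Two bonds form, C1-C5 and C4-C9, and they close a bridge across the ring. In the product C6-C7 rises to a double bond, while C1-C6 and C7-C4 drop to single bonds. C5-C9, a triple bond in partner B, ends as a double bond.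

Now the forecast. The forecaster mistakenly reasoned that the ring oxygen would push electron density onto C4, though π donation from that oxygen enriches C7 and C1 instead. It reasoned that the methylthio group would leave C5 with negative character and C9 as the electrophilic carbon of the triple bond. Building on its mistaken view of the ring oxygen, the forecaster concluded that joining C4 to C9 should pair the most nucleophilic end with the most electrophilic end. It expected C4-C9 to be short at the transition state and C1-C5 to stay clearly longer. For the height of the climb, one would expect a cost from two sides: partner A should give up part of its delocalization, and partner B should bend its substituents out of line. The forecaster judged the sulfur group to be a mild activator only. The forecaster reasoned that a linear alkyne would be a poorer dienophile than a matched alkene. It expected a slow step. The forecaster reasoned that the new bonds would still be long at the transition state and that partner A would keep part of its delocalization. It concluded that the transition state should lie in the central region, neither product-like nor very reactant-like.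

We turn to the calculation and take the energies in turn. Energies are given in free energy (low modes after Grimme, 1 atm) at ωB97M-V/def2-TZVP//B3LYP-D3(BJ)/def2-SVP in the gas phase, unless something else is named, and a barrier is counted from the complex of the two partners. The two ends of the path come out with a reaction energy in free energy (low modes after Grimme, 1 atm) between the minima at the two ends of the path at ωB97M-V/def2-TZVP//B3LYP-D3(BJ)/def2-SVP in the gas phase that comes to -30.7 kcal/mol. The profile comes next. Along the path the bonds change in one stage. For the climb to the saddle point, the calculation gives a barrier in free energy (low modes after Grimme, 1 atm) above the complex of the two partners at ωB97M-V/def2-TZVP//B3LYP-D3(BJ)/def2-SVP in the gas phase that comes to 24.7 kcal/mol. The blind forecast of 29.0 kcal/mol for the barrier in free energy (low modes after Grimme, 1 atm) above the complex of the two partners at ωB97M-V/def2-TZVP//B3LYP-D3(BJ)/def2-SVP in the gas phase lies 4.3 kcal/mol over the calculated value.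

Now the geometry of that saddle point. It carries a single imaginary frequency of 470i cm-1. Here C1-C5 makes up 34% of the stretching of the two forming bonds in the imaginary mode, and C4-C9 makes up 66% of the stretching of the two forming bonds in the imaginary mode.

We measure the forming bonds one at a time. The optimised structure has C1-C5 measuring 2.28 Å at the transition state. The forecast of 2.45 Å for C1-C5 is 0.17 Å longer than the calculated value. On the other side of the ring we read C4-C9 measuring 2.19 Å. The forecast of 2.15 Å for C4-C9 is 0.04 Å shorter than the calculated value and counts as a hit. For scale, the optimised structure has C1-C5 measuring 1.54 Å at the product end of the path and C4-C9 measuring 1.53 Å.

For the electrons we need two terms fixed: by bond order is meant the Wiberg bond order in the IAO basis, by charge the IAO charge, at B3LYP-D3(BJ)/def2-SVP. The two forming bonds show a bond order of 0.28 for C1-C5 at the transition state and a bond order of 0.34 for C4-C9. Put as progress, C1-C5 stands at 29% of its change in bond order, and C4-C9 stands at 35% of its change in bond order. The two forming bonds have made 32% of their change in bond order on average. The calculation assigns them a synchronicity of 0.91 at the transition state. Around the ring we read a bond order of 1.47 for C6-C7 at the transition state, a bond order of 1.32 for C1-C6 and a bond order of 1.37 for C7-C4. The bond in partner B shows a bond order of 2.38 for C5-C9. Charge has moved as well: partner A has given up 0.08 e of charge at the transition state, and partner B has taken up 0.08 e of charge at the transition state.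

That leaves the look of the transition state. The blind forecast that the transition state would be central does not hold: the transition state is early.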